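`Fc1ccc([C:5]#[N+:2][CH2-:1])cc1.CN(C)C(=O)[C:8]#[CH:6]`

Groups at the reacting atoms, read straight off the drawing: a para-fluorophenyl ring on C5, a methylene end C1 on N2, a dimethylamide carbonyl on C8 and one hydrogen on C6, all in `Fc1ccc([C:5]#[N+:2][CH2-:1])cc1.CN(C)C(=O)[C:8]#[CH:6]>>CN(C)C(=O)[C:8]1=[CH:6][CH2:1][N:2]=[C:5]1c1ccc(F)cc1`. As drawn, from left to right, this step is a 1,3-dipolar cycloaddition of a nitrile ylide to an alkyne.

The ylide, `[CH2-:1][N+:2]#[C:5]c1ccc(F)cc1`, is a short chain: the aryl ring, then C5 triple-bonded to N2, then C1 with its two hydrogens. It has a formal plus on N2 and a formal minus on C1. Its partner, `[CH:6]#[C:8]C(=O)N(C)C`, is a terminal alkyne, C8 triple-bonded to C6, with the amide carbonyl carbon attached at C8 and two methyl groups on the amide nitrogen. The product, `CN(C)C(=O)[C:8]1=[CH:6][CH2:1][N:2]=[C:5]1c1ccc(F)cc1`, is one neutral molecule with a five-membered ring made of C1, N2, C5, C8 and C6, and it carries no formal charges.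

Two bonds are new. C5-C8 forms between the aryl-bearing carbon of the ylide and the amide-bearing carbon of the alkyne. C1-C6 forms between the methylene end and the terminal alkyne carbon. Nothing bonded on the left comes apart on the right. C8-C6 is a triple bond on the left and a double bond in the ring. The carbon-nitrogen triple bond of the ylide is drawn double in the product.

Only the level of the energy changes: the geometries are those of B3LYP-D3(BJ)/def2-SVP; the energies are electronic, in the gas phase; by reaction energy is meant the difference between the separate, relaxed molecules of the two sides. From B3LYP-D3(BJ)/def2-SVP to B3LYP-D3(BJ)/def2-TZVP this step's reaction energy goes from -94.6 kcal/mol to -89.0 kcal/mol; the shift is +5.6 kcal/mol. Among the 296 steps counted for this class, the shift has a median of +5.6 kcal/mol, eight of ten from +5.1 kcal/mol to +6.4 kcal/mol; among those counted, this step lies inside that span. For a further step in this class, its reaction energy at B3LYP-D3(BJ)/def2-SVP plus 5.6 kcal/mol stands for the one at B3LYP-D3(BJ)/def2-TZVP; the margin is 0.8 kcal/mol, as far as that span reaches from the median; such a margin covers the move from one level to the other and says nothing of the error left at the second. On this step -94.6 kcal/mol plus 5.6 kcal/mol gives -89.0 kcal/mol, which is the value computed at B3LYP-D3(BJ)/def2-TZVP to the tenth. B3LYP-D3(BJ)/def2-TZVP puts this step's reaction energy too high: on the same geometries ωB97M-V/def2-TZVP gives -98.5 kcal/mol.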